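How high is the barrier for `c1ccc([C:4]#[N+:3][S-:1])cc1.c1ccc([C:9]#[CH:2])nc1>>c1ccc(-[c:4]2[n:3][s:1][c:9](-c3ccccn3)[cH:2]2)cc1`, and how far does that number differ from one level of theory to another?

Start with the bonds. C4-C2 and S1-C9 are the two bonds that form, and none breaks as drawn. C4 carries the phenyl group and is triply bonded to N3, which holds S1. C9 carries the pyridine ring and is triply bonded to C2, which bears the hydrogen. The product ring has five atoms: S1, N3, C4, C2 and C9.

As drawn, from left to right, this step is a 1,3-dipolar cycloaddition of a nitrile sulfide to an alkyne.

The saddle point and the minima on both sides were optimised at B3LYP-D3(BJ)/def2-SVP, and each other level is a single point on those geometries. Two questions are open. Which way does the barrier shift at each other level, and by how much? And what height does each level give?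

Here the level is B3LYP-D3(BJ)/def2-SVP in the gas phase, energies are told in electronic energy and a barrier is measured from the separated molecules, save where something else is named.

Take the shifts first, one level after another. To begin, with B3LYP-D3(BJ)/def2-SVP as the reference, B3LYP/6-31G(d)//B3LYP-D3(BJ)/def2-SVP gives a barrier, counted from the separated molecules, that is 8.4 kcal/mol higher, in electronic energy in the gas phase. Next, with B3LYP-D3(BJ)/def2-SVP as the reference, M06-2X/6-311+G(d,p)//B3LYP-D3(BJ)/def2-SVP gives a barrier, counted from the separated molecules, that is 5.5 kcal/mol higher, in electronic energy in the gas phase. The third level brings us to a new name, and here with B3LYP-D3(BJ)/def2-SVP as the reference, ωB97X-D/def2-SVP//B3LYP-D3(BJ)/def2-SVP gives a barrier, counted from the separated molecules, that is 4.3 kcal/mol higher, in electronic energy in the gas phase. Keeping that name and changing the basis set, with B3LYP-D3(BJ)/def2-SVP as the reference, ωB97X-D/6-311+G(d,p)//B3LYP-D3(BJ)/def2-SVP gives a barrier, counted from the separated molecules, that is 6.8 kcal/mol higher, in electronic energy in the gas phase. For the last level, with B3LYP-D3(BJ)/def2-SVP as the reference, ωB97M-V/def2-TZVP//B3LYP-D3(BJ)/def2-SVP gives a barrier, counted from the separated molecules, that is 4.6 kcal/mol higher, in electronic energy in the gas phase.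

Now the barriers themselves, in the same order, with the geometry's own level as the starting point. There the calculation gives a barrier of 5.3 kcal/mol above the separated molecules, in electronic energy at B3LYP-D3(BJ)/def2-SVP in the gas phase. The first single point yields a barrier of 13.7 kcal/mol above the separated molecules, in electronic energy at B3LYP/6-31G(d)//B3LYP-D3(BJ)/def2-SVP in the gas phase. The second one comes out with a barrier of 10.8 kcal/mol above the separated molecules, in electronic energy at M06-2X/6-311+G(d,p)//B3LYP-D3(BJ)/def2-SVP in the gas phase. The third has a barrier of 9.6 kcal/mol above the separated molecules, in electronic energy at ωB97X-D/def2-SVP//B3LYP-D3(BJ)/def2-SVP in the gas phase. With the changed basis set, the computed value is a barrier of 12.1 kcal/mol above the separated molecules, in electronic energy at ωB97X-D/6-311+G(d,p)//B3LYP-D3(BJ)/def2-SVP in the gas phase. The final level assigns this saddle point a barrier of 9.9 kcal/mol above the separated molecules, in electronic energy at ωB97M-V/def2-TZVP//B3LYP-D3(BJ)/def2-SVP in the gas phase.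

What about the two ends of the path, the separated starting molecules and the finished ring? Again in the same order, the calculation begins with a reaction energy of -84.4 kcal/mol between the separate, relaxed molecules of the two sides, in electronic energy at B3LYP-D3(BJ)/def2-SVP in the gas phase. The first single point yields a reaction energy of -76.2 kcal/mol between the separate, relaxed molecules of the two sides, in electronic energy at B3LYP/6-31G(d)//B3LYP-D3(BJ)/def2-SVP in the gas phase. The second one has a reaction energy of -81.7 kcal/mol between the separate, relaxed molecules of the two sides, in electronic energy at M06-2X/6-311+G(d,p)//B3LYP-D3(BJ)/def2-SVP in the gas phase. The third comes out with a reaction energy of -90.4 kcal/mol between the separate, relaxed molecules of the two sides, in electronic energy at ωB97X-D/def2-SVP//B3LYP-D3(BJ)/def2-SVP in the gas phase. With the changed basis set, the computed value is a reaction energy of -84.9 kcal/mol between the separate, relaxed molecules of the two sides, in electronic energy at ωB97X-D/6-311+G(d,p)//B3LYP-D3(BJ)/def2-SVP in the gas phase. The final level assigns the step a reaction energy of -89.6 kcal/mol between the separate, relaxed molecules of the two sides, in electronic energy at ωB97M-V/def2-TZVP//B3LYP-D3(BJ)/def2-SVP in the gas phase.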